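Let us start with what stands on the board. The first molecule, `C=CC[N+:1](=[CH2:9])[O-:5]`, carries a formal positive charge on N1 and a formal negative charge on O5; C9 is a bare methylene end, and the only other group on N1 is an allyl group. The second, `O=[N+]([O-])[CH:2]=[CH2:7]`, is an alkene whose C2 bears a nitro group while C7 is an unsubstituted methylene end. In the product `C=CC[N:1]1[CH2:9][CH2:7][C@H:2]([N+](=O)[O-])[O:5]1` we see a ring of five atoms as drawn, with the nitro group on the carbon next to the ring oxygen. So C9-C7 forms and O5-C2 forms, C9-N1 drops to a single bond, and C7-C2 drops to a single bond. The reacting atoms make a ring of five atoms at the saddle point, and its shape is exo.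

What would one say from the structures alone? The forecaster reasoned that the methylene end of the first molecule is open and carries a high-lying filled orbital. It reasoned that the nitro group drains electron density from the far alkene carbon, so that the frontier gap should be narrow. The barrier was therefore expected to be low for a cycloaddition. For the reaction energy, the forecaster argued that two pi bonds are traded for two sigma bonds while the nitro group stays intact. The step should then run strongly downhill, and the forecaster thought that the ring and the lost conjugation of the nitroalkene would take some of that back.

Now we need a convention before any energy goes on the board: unless something else is named, an energy here is an electronic energy at ωB97M-V/def2-TZVP on geometries from B3LYP-D3(BJ)/def2-SVP in the gas phase, and a barrier is counted from the separated molecules. For the climb to the saddle point we write a barrier in electronic energy above the separated molecules at ωB97M-V/def2-TZVP//B3LYP-D3(BJ)/def2-SVP in the gas phase that comes to 5.7 kcal/mol. The blind forecast of 11.0 kcal/mol for the barrier in electronic energy above the separated molecules at ωB97M-V/def2-TZVP//B3LYP-D3(BJ)/def2-SVP in the gas phase lies 5.3 kcal/mol over the calculated value. Across the whole step, the ring closure comes with a reaction energy in electronic energy between the separate, relaxed molecules of the two sides at ωB97M-V/def2-TZVP//B3LYP-D3(BJ)/def2-SVP in the gas phase that comes to -38.8 kcal/mol. As to that quantity, the blind forecast of -33.0 kcal/mol for the reaction energy in electronic energy between the separate, relaxed molecules of the two sides at ωB97M-V/def2-TZVP//B3LYP-D3(BJ)/def2-SVP in the gas phase lies 5.8 kcal/mol over the calculated value.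

The same saddle point can be quoted in other kinds of energy, and we go through them in turn. With the vibrational ground state included we have a barrier in electronic energy with zero-point energy above the separated molecules at ωB97M-V/def2-TZVP//B3LYP-D3(BJ)/def2-SVP in the gas phase that comes to 7.5 kcal/mol. Next comes a barrier in enthalpy above the separated molecules at ωB97M-V/def2-TZVP//B3LYP-D3(BJ)/def2-SVP in the gas phase that comes to 6.7 kcal/mol. The free energy of activation is the difference in free energy between the saddle point and the starting molecules, thermal and entropic terms included, at a stated temperature and standard state. Here it appears as a barrier in free energy (harmonic, 1 atm) above the separated molecules at ωB97M-V/def2-TZVP//B3LYP-D3(BJ)/def2-SVP in the gas phase that comes to 20.3 kcal/mol. Treating the low modes differently, we get a barrier in free energy (low modes after Grimme, 1 atm) above the separated molecules at ωB97M-V/def2-TZVP//B3LYP-D3(BJ)/def2-SVP in the gas phase that comes to 20.9 kcal/mol. Changing the standard state as well leaves us with a barrier in free energy (low modes after Grimme, 1 M) above the separated molecules at ωB97M-V/def2-TZVP//B3LYP-D3(BJ)/def2-SVP in the gas phase that comes to 19.0 kcal/mol.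

Last, we keep the geometries and change the level: the barrier in electronic energy above the separated molecules in the gas phase, always with the saddle point and the minima on both sides as optimised at B3LYP-D3(BJ)/def2-SVP, comes to -0.5 kcal/mol at B3LYP-D3(BJ)/def2-SVP, 0.8 kcal/mol at M06-2X/6-31G(d), 4.8 kcal/mol at ωB97X-D/6-311+G(d,p) and 5.7 kcal/mol at ωB97M-V/def2-TZVP.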